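Let us put the step on the board: `C/[C:3]([CH3:4])=[C:8](\c1ccccc1F)[CH:2]=[O:6]>>C[C:3](=[CH2:4])/[C:8](c1ccccc1F)=[CH:2]\[OH:6]`.

Two bonds are at stake: H4-O6 forms and H4-C4 breaks. We read along the chain between those two ends. C4 is a methyl carbon on C3, and C3 also carries a second methyl group. C3 is doubly bonded to C8, C8 carries the fluorophenyl ring and C2, and C2 is doubly bonded to O6. H4 has to pass from C4 to O6, and the atoms between them are C3, C8 and C2. As H4 moves over, C4-C3 rises to a double bond, C3-C8 drops to a single bond, C8-C2 rises to a double bond and C2-O6 drops to a single bond. On the right-hand side we now see a methylene end at C4 and a hydroxyl group on C2.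

As drawn, from left to right, this step is a [1,5] sigmatropic shift of hydrogen from a methyl group, cis to the carbonyl group, to the oxygen of an enone or enal, giving a dienol.

We locate the saddle point and the minima on both sides at one level, B3LYP-D3(BJ)/def2-SVP, and every other level here is a single point on those geometries. What does going to M06-2X/6-311+G(d,p) do to the barrier? What does going to M06-2X/def2-TZVP do? And how high does the barrier stand at each of the three?

Before we write any number down, we fix the convention: the level here is B3LYP-D3(BJ)/def2-SVP in the gas phase and the kind of energy electronic energy, save where another is named; a barrier is measured from the reactant at its lowest located minimum.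

We take the two other levels in turn, one basis set after the other, and begin with the shifts. From B3LYP-D3(BJ)/def2-SVP to M06-2X/6-311+G(d,p)//B3LYP-D3(BJ)/def2-SVP the barrier, counted from the reactant at its lowest located minimum, rises by 3.2 kcal/mol; both barriers are in electronic energy in the gas phase. For the second basis set, from B3LYP-D3(BJ)/def2-SVP to M06-2X/def2-TZVP//B3LYP-D3(BJ)/def2-SVP the barrier, counted from the reactant at its lowest located minimum, rises by 2.8 kcal/mol; both barriers are in electronic energy in the gas phase.

Now we can write the barriers themselves on the board, in the same order. On the geometries optimised at B3LYP-D3(BJ)/def2-SVP, the saddle point's and those of the minima on both sides, the barrier in electronic energy above the reactant at its lowest located minimum in the gas phase comes to 25.4 kcal/mol at B3LYP-D3(BJ)/def2-SVP, 28.6 kcal/mol at M06-2X/6-311+G(d,p) and 28.2 kcal/mol at M06-2X/def2-TZVP.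

That leaves the two ends of the step, the reactant `CC(C)=C(C=O)c1ccccc1F` and the product `C=C(C)/C(=C\O)c1ccccc1F`. For this pair, the calculation finds a 9.2 kcal/mol reaction energy between the reactant and the product, each at its lowest located minimum, in electronic energy at B3LYP-D3(BJ)/def2-SVP in the gas phase. Next on the board we write a 7.0 kcal/mol reaction energy between the reactant and the product, each at its lowest located minimum, in electronic energy at M06-2X/6-311+G(d,p)//B3LYP-D3(BJ)/def2-SVP in the gas phase. Beneath it we add a 6.5 kcal/mol reaction energy between the reactant and the product, each at its lowest located minimum, in electronic energy at M06-2X/def2-TZVP//B3LYP-D3(BJ)/def2-SVP in the gas phase.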